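Look at the two alkenes on the board. In `[CH2:8]=[C:3](C)C` the carbon C3 carries two methyl groups, and the other alkene carbon, C8, is a bare methylene. In `C=C(C)S(C)(=O)=O` one of those methyl groups has gone and a methylsulfonyl group stands in its place. Call these the methyl member and the methylsulfonyl member. The partner is the same azide in both, `N#CC[N:7]=[N+:9]=[N-:4]`, with its cyanomethyl group on N7 and N4 as the terminal nitrogen.

Which bonds must you draw? Two bonds form in each reaction, N7-C3 and N4-C8, and C3-C8 and N7-N9 each drop to a single bond. The product has a ring of five atoms, with N9 between N7 and N4. So where does the change sit? It sits directly on C3, an atom that gains a bond.

What would you forecast from the drawings alone? Here is how a forecaster argued with only the structures in hand. The forecaster reasoned that the sulfone would draw electron density out of the double bond and lower its empty orbital. The forecaster expected N4 to attach at C8 as a nucleophile would in a Michael-type attack. The forecaster pictured negative character at C3 that the adjacent sulfonyl group would stabilise. The forecaster judged that this electronic effect would outweigh the extra size of the group at C3. The forecaster concluded that the methylsulfonyl member should have the lower barrier, and it guessed at the size of the gap too.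

The level is ωB97M-V/def2-TZVP//B3LYP-D3(BJ)/def2-SVP in the gas phase and the energies are given in electronic energy, unless something else is named; a barrier is counted from the separated molecules. On the direction of the effect, the blind forecast that the methylsulfonyl member would have the lower barrier holds: the barrier in electronic energy above the separated molecules at ωB97M-V/def2-TZVP//B3LYP-D3(BJ)/def2-SVP in the gas phase for the methylsulfonyl member, 14.5 kcal/mol, is lower than that for the methyl member, 18.9 kcal/mol. The blind forecast of 3.0 kcal/mol for the gap by which the methylsulfonyl member would lie below the other, both barriers taken in electronic energy above the separated molecules at ωB97M-V/def2-TZVP//B3LYP-D3(BJ)/def2-SVP in the gas phase, came out 1.4 kcal/mol too small, which counts as a hit. In the calculation, the barrier in electronic energy above the separated molecules at ωB97M-V/def2-TZVP//B3LYP-D3(BJ)/def2-SVP in the gas phase of the methylsulfonyl member lies 4.4 kcal/mol below that of the methyl member. You can set a second pair of barriers beside this one: the barrier in electronic energy above the separated molecules at B3LYP-D3(BJ)/def2-SVP in the gas phase for the methylsulfonyl member, 5.7 kcal/mol, is lower than that for the methyl member, 12.2 kcal/mol.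

Where does each step end? As computed, the reaction energy in electronic energy between the separate, relaxed molecules of the two sides at ωB97M-V/def2-TZVP//B3LYP-D3(BJ)/def2-SVP in the gas phase for the methyl member, -32.7 kcal/mol, and that for the methylsulfonyl member, -33.6 kcal/mol, are about the same.

Now turn to the transition states themselves. By bond order is meant the Wiberg bond order in the IAO basis, by charge the IAO charge, at B3LYP-D3(BJ)/def2-SVP. The transition state is early in both members, and the two members are about the same in the mean share of their change in bond order that the two forming bonds have made, the charge on N4, the charge on C8 and the synchronicity, all at the transition state.

What is left to look at? Begin at C3, the carbon that carries the change: the charge on C3 at the transition state of the methylsulfonyl member, -0.16 e, is more negative than that at the transition state of the methyl member, 0.09 e. Then cross to N7, the nitrogen facing it in the new bond: the charge on N7 at the transition state of the methylsulfonyl member, -0.20 e, is more positive than that at the transition state of the methyl member, -0.25 e.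

Does the charge on N7 at the transition state go along with the barrier here?

In this pair the lower barrier in electronic energy above the separated molecules at ωB97M-V/def2-TZVP//B3LYP-D3(BJ)/def2-SVP in the gas phase goes with the less negative charge on N7 at the transition state.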